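Bonds to make, as `Cl[C:3]#[N+:9][N-:2]c1ccccc1.c1ccc([C:7]#[CH:1])nc1>>Cl[c:3]1[n:9][n:2](-c2ccccc2)[c:7](-c2ccccn2)[cH:1]1` draws them: C3-C1 and N2-C7 form, and no bond is drawn as breaking. The molecule that brings C3 holds a three-atom chain of C3, N9 and N2. C3 carries a chlorine and is triple-bonded to N9, N9 has a formal plus charge, and N2 has a formal minus charge and carries a phenyl ring. The other molecule is a pyridine with an ethynyl group on the ring carbon next to the ring nitrogen. C7 is the alkyne carbon joined to that pyridine carbon, and C1 is the alkyne end, with a hydrogen on it. Each new bond joins an end of the chain to an alkyne carbon: the chlorine-bearing end meets the hydrogen-bearing carbon, and the phenyl-bearing end meets the pyridine-bearing carbon. The triple bonds C3-N9 and C1-C7 end up as bonds of a ring, and neither is drawn triple there. New in the product is a five-membered ring that holds both nitrogens and all three carbons, with two nitrogens side by side. The formal charges on N9 and N2 are gone.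

Of this reaction's class 31 reactions are computed by us and summarised on a card (the numbers of one class's reactions, counted together); each is, as drawn, a 1,3-dipolar cycloaddition of a nitrile imine to an alkyne; they all pair a nitrile imine with a terminal alkyne; where a reaction has more than one path, the card counts the one that bonds the substituted carbon of the alkyne to the nitrogen end of the dipole; they have 17 to 23 non-hydrogen atoms in all. All energies here are electronic, at ωB97M-V/def2-TZVP//B3LYP-D3(BJ)/def2-SVP in the gas phase, and a barrier is measured from the separated molecules. With 3.2 kcal/mol as their median, eight of ten of the card's barriers fall between 1.7 kcal/mol and 7.0 kcal/mol. For a member left out, the estimate by the others' median lies 2.1 kcal/mol from its calculated barrier on the mean; it comes within two kcal/mol for 55% of the members. The estimate for this reaction is 3.5 kcal/mol: the median of the members beside it. The calculation on this reaction itself puts the barrier at 2.6 kcal/mol. This reaction's barrier falls inside the span of eight of ten of the card's barriers. The estimate missed by 0.9 kcal/mol, too high; that is smaller than the card's mean error of 2.1 kcal/mol. At the saddle point, C3-C1 spans 2.26 Å to 2.34 Å over the card's middle eight tenths, is estimated at 2.30 Å and calculated at 2.32 Å; N2-C7 spans 2.55 Å to 2.81 Å over the card's middle eight tenths, is estimated at 2.67 Å and calculated at 2.74 Å.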